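Which way round does the nitrile ylide `[CH:9]#[N+:2][CH2-:1]` add across the alkyne `C[C:5]#[C:8]c1cccc(Cl)c1`, and how high is the barrier each way?

Good question; let us begin with what the drawings tell you. The ylide has two ends, with N2 between them. C9 carries one hydrogen and is joined to N2 by a triple bond. C1 is a methylene end with a formal negative charge, and N2 carries the formal positive charge. Neither end bears anything but hydrogen. The alkyne has two different ends as well. C5 bears a methyl group, and C8 bears a phenyl ring with a chlorine in the meta position.

Each end of the ylide has to bond to one alkyne carbon, and there are two ways to pair them. On path 1, C9-C5 forms and C1-C8 forms: `[CH:9]#[N+:2][CH2-:1].C[C:5]#[C:8]c1cccc(Cl)c1>>C[C:5]1=[C:8](c2cccc(Cl)c2)[CH2:1][N:2]=[CH:9]1`. On path 2, C9-C8 forms and C1-C5 forms: `[CH:9]#[N+:2][CH2-:1].C[C:5]#[C:8]c1cccc(Cl)c1>>C[C:5]1=[C:8](c2cccc(Cl)c2)[CH:9]=[N:2][CH2:1]1`. Both products are drawn with a five-membered ring that holds one nitrogen and four carbons. In the ring of the path 1 product, C1 lies between C8 and N2. In the ring of the path 2 product, C9 lies between C8 and N2. C5-C8 and N2-C9 are drawn as double bonds in both.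

From the structures alone, the forecaster expected C1 to be the nucleophilic end of the ylide and C9 the electrophilic end, a premise that is probably mistaken, since the nucleophilic end of a simple nitrile ylide is usually the nitrile carbon, here C9. On that premise, the forecaster reasoned that the bond from C1 would run ahead of the bond from C9. It reasoned that the alkyne carbon not yet bonded would then carry partial negative or radical character. If C1 bonded to C5, that character should fall on C8, where the aryl ring could delocalize it. If C1 bonded to C8, it should fall on C5 with only a methyl group beside it. On the same premise, the forecaster thought that the orbital coefficients would pair C1 with C5 as well. The forecaster expected that path 2 would have the lower barrier and that a definite gap would separate the two paths.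

Barriers are counted from the separated molecules; unless something else is named they are given in electronic energy, in the gas phase, at ωB97M-V/def2-TZVP//B3LYP-D3(BJ)/def2-SVP. The blind forecast that path 2 would have the lower barrier does not hold: the barrier in electronic energy above the separated molecules at ωB97M-V/def2-TZVP//B3LYP-D3(BJ)/def2-SVP in the gas phase on path 1, 10.1 kcal/mol, is lower than that on path 2, 11.5 kcal/mol. On the size of the gap, the blind forecast of 2.5 kcal/mol for the gap by which path 2 would lie below the other, both barriers taken in electronic energy above the separated molecules at ωB97M-V/def2-TZVP//B3LYP-D3(BJ)/def2-SVP in the gas phase, came out 3.9 kcal/mol too large.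

Next, the bonds themselves. Bond orders are Wiberg bond orders in the IAO basis, at B3LYP-D3(BJ)/def2-SVP. Walk along each path to its transition state and ask how far each new bond has come. On path 1, C9-C5 has covered 23% of the way to its product bond order at the transition state of path 1, and C1-C8 has covered 18% of the way to its product bond order. At the transition state of path 1, C9-C5 and C1-C8 are about equally far along. Turn now to path 2, where C9-C8 has covered 17% of the way to its product bond order at the transition state of path 2, and C1-C5 has covered 23% of the way to its product bond order. For the place of the saddle point along the reaction coordinate, the transition state is early in both paths.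

Where does that leave the fork? Path 1 is favoured over path 2, of the paths computed, and the barrier in electronic energy above the separated molecules at ωB97M-V/def2-TZVP//B3LYP-D3(BJ)/def2-SVP in the gas phase of path 2 lies 1.4 kcal/mol above that of path 1.

Now lay the two transition states side by side: the two paths are about the same in the mean share of their change in bond order that the two forming bonds have made and the synchronicity, all at the transition state. What about the products? Both rings hold the same atoms and the same two substituents, and the one difference in the drawings is where C1 and C9 stand. Here the reaction energy in electronic energy between the separate, relaxed molecules of the two sides at ωB97M-V/def2-TZVP//B3LYP-D3(BJ)/def2-SVP in the gas phase on path 1, -93.2 kcal/mol, and that on path 2, -93.4 kcal/mol, are about the same. Now set the gap between the barriers beside one more pair of barriers: the barrier in electronic energy above the separated molecules at B3LYP-D3(BJ)/def2-SVP in the gas phase on path 2, 9.3 kcal/mol, is higher than that on path 1, 7.6 kcal/mol.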